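`c1cncc([C:9](c2cccnc2)=[CH:1][CH2:5][N:8]=[N+:3]=[N-:2])c1`

What sits on the atoms that react? Two pyridine rings stand on C9, each bound through a ring carbon with a single carbon between it and the ring nitrogen. C9 is doubly bonded to C1, which carries one hydrogen. C5, next to C1, carries two hydrogens and the azide group, bound through N8. The reaction as drawn is `c1cncc([C:9](c2cccnc2)=[CH:1][CH2:5][N:8]=[N+:3]=[N-:2])c1>>c1cncc([C:9](c2cccnc2)([N:2]=[N+:3]=[N-:8])[CH:1]=[CH2:5])c1`. As drawn, from left to right, this step is a [3,3]-sigmatropic shift of an allylic azide (Winstein rearrangement).

What is each molecule? The reactant is a chain of three carbons, C9, C1 and C5, with its double bond at the end that bears the rings and its azide group at the methylene end. The product has the azide group on C9, beside both pyridine rings, and a vinyl group made up of C1 and C5 as the fourth substituent of C9.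

Which bonds are new and which are gone? N2-C9 forms and N8-C5 breaks. C5-C1 rises to a double bond, and C1-C9 drops to a single bond.

Which azide nitrogen is bound to carbon on each side? In the reactant N2 is the terminal atom of the azide group and holds the formal negative charge, while N8 is bound to C5. In the product N2 is bound to C9, while N8 is the terminal atom and holds that charge.

What surrounds the two end carbons on each side? C9 has three neighbours in the reactant, C1 and the two rings, and four in the product, with N2 as the new one. C5 has C1, N8 and two hydrogens in the reactant, and C1 and two hydrogens in the product.

Reaction energies are differences between the reactant and the product, each at its lowest located minimum; both levels are run on one set of geometries, from B3LYP-D3(BJ)/def2-SVP; all energies are electronic energies in the gas phase. For this step the calculation gives a reaction energy of 7.2 kcal/mol at B3LYP-D3(BJ)/def2-SVP and of 5.3 kcal/mol at ωB97M-V/def2-TZVP; the shift is -1.9 kcal/mol. Within the class, over 108 counted steps, the median shift is -1.6 kcal/mol, with eight of ten between -2.5 kcal/mol and -0.5 kcal/mol; this step, one of those counted, lies inside that span. With a further step of this class in hand, the estimate of the reaction energy at ωB97M-V/def2-TZVP is the value at B3LYP-D3(BJ)/def2-SVP less 1.6 kcal/mol; 1.1 kcal/mol is the margin (how far that span reaches from its median); what the margin covers is the shift's spread among the counted steps, not the error of either level. This step by the rule: 7.2 kcal/mol less 1.6 kcal/mol comes to 5.6 kcal/mol; the calculation at ωB97M-V/def2-TZVP has 5.3 kcal/mol; the difference, 0.3 kcal/mol, is inside the margin.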